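`CC[CH:2]=[C:1]=O.CC[C:8](C)=[C:5]=O>>CC[C@@H:2]1[C:1](=O)[C@:8](C)(CC)[C:5]1=O`

`CO[CH:2]=[C:1]=O.CC[C:8](C)=[C:5]=O>>CC[C@:8]1(C)[C:1](=O)[C@H:2](OC)[C:5]1=O`

One class holds both reactions shown: taken from left to right as drawn, either one is a [2+2] cycloaddition of two ketenes to a cyclobutane-1,3-dione.

Both reactions use the same ketene on the left-hand side: C5 is its carbonyl carbon, and C8, the other end of the ketene unit, carries an ethyl and a methyl group. Beside it stands a second ketene, with C1 as its carbonyl carbon and C2 as the end carbon, which carries one hydrogen and one group. That second ketene is the only thing that differs between the two left-hand sides.

On the right-hand side of each reaction there is one molecule: a four-membered carbon ring in which the two carbonyl carbons are not neighbours. The right-hand side has two bonds that the left-hand side lacks, C2-C5 and C1-C8. The carbon-carbon double bonds of the left-hand side are gone: C2-C1 drops to a single bond, and so does C8-C5.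

The changed group is the one on C2. In the ethyl member it is an ethyl group, attached through its methylene carbon; in the methoxy member it is a methoxy group, attached through its oxygen. On both sides of the reaction it sits directly on an atom whose bonds change: on the end carbon of the ketene on the left, and on the ring carbon between C1 and C5 on the right.

The structures of reactants and products were optimised once, at B3LYP-D3(BJ)/def2-SVP, and their harmonic frequencies come from that level too; both reaction energies are defined alike: the difference between the separate, relaxed molecules of the two sides, with the left-hand side subtracted; the level B3LYP-D3(BJ)/def2-SVP and the gas phase are common to the four reaction energies; lower means more negative or less positive, and a lower member is named only where the two differ by more than 1.0 kcal/mol; the conditions behind a free energy are an ideal gas at 1 atm for each molecule, and 298.15 K; where two molecules become one, the free motion of two is traded for vibration in one, and the entropy so lost puts the reaction energy in free energy above the electronic one.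

The ethyl member's reaction energy in electronic energy amounts to -32.8 kcal/mol, the methoxy member's to -36.4 kcal/mol; the difference comes to 3.6 kcal/mol, and the lower value belongs to the methoxy member.

Taken in free energy, the reaction energy is -15.5 kcal/mol in the ethyl member's case and -20.3 kcal/mol in the methoxy member's, so that the methoxy member lies 4.8 kcal/mol lower.

The methoxy member's reaction energy less the ethyl member's equals the energy of an exchange on paper, in which the methoxy member's reaction runs forwards and the ethyl member's backwards.

The shifts from electronic energy to free energy are +17.3 kcal/mol (the ethyl member) and +16.1 kcal/mol (the methoxy member); the difference was -3.6 kcal/mol and becomes -4.8 kcal/mol: a change of 1.2 kcal/mol.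

For 31 counted pairs from 32 reactions of the class, 0.5 kcal/mol is the median size of a difference's change, 16.9 kcal/mol that of a reaction energy's shift; in eight pairs out of ten the change is 0.8 kcal/mol or less; of 25 pairs with a lower member in electronic energy, that member is still the lower in free energy in 24, the other one in none, and the call is too close in 1; this pair is one of the pairs counted for the class.

For a pair of the class that was not counted, the difference in electronic energy serves as the estimate in free energy, to within 0.8 kcal/mol eight times out of ten; in 24 of the 25 ranked pairs the lower member stays the same; a difference changes by 0.5 kcal/mol in the median, a reaction energy on its own shifts by 16.9 kcal/mol: at least twice as much; the 0.8 kcal/mol reflects how the differences scatter, not how accurate the harmonic treatment is.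

This pair: a change of 1.2 kcal/mol in the difference, outside the 0.8 kcal/mol that covers eight pairs in ten; the ranking is the same both times: the methoxy member lies lower in electronic energy and in free energy.

How often such an estimate holds was counted on some computed cases of the class; for further cases it may hold less often.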